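Read what hangs on the reacting atoms straight off the drawing: `CO[C@:7]12[CH:9]=[CH:1][C@H:5]([C:8](=O)[O:6]1)[C:4](C(F)(F)F)=[CH:2]2>>CO[c:7]1[cH:9][cH:1][cH:5][c:4](C(F)(F)F)[cH:2]1.O=[C:8]=[O:6]`. The step drawn here, read from left to right, is a retro-Diels-Alder loss of carbon dioxide from the bicyclic adduct of a 2-pyrone and an alkyne. C7 carries the methoxy group and has no hydrogen, and its other oxygen neighbour is O6, so this one carbon holds two oxygens. C5 carries one hydrogen. C4, next to C5, carries the trifluoromethyl group, and C2, next to C7, carries one hydrogen. The starting material is a bicycle with C7 and C5 as its two bridgeheads, and three two-atom bridges run between them: C9 and C1, joined by a double bond; C2 and C4, joined by a double bond; and O6 and C8, the ester link, with C8 carrying a carbonyl oxygen. Each ring of the bicycle has six members. The product side has two molecules. One is a benzene ring with a methoxy group on C7 and a trifluoromethyl group on C4, with C2 between those two carbons. The other is carbon dioxide, made of C8, O6 and the carbonyl oxygen. Two bonds break, C5-C8 and C7-O6, and these are the two links that tie the ester bridge to the bridgeheads. No new bond joins atoms that were apart. C8-O6 rises to a double bond. C5-C1, C5-C4, C9-C7 and C7-C2, single in the starting material, gain double-bond character in the benzene ring, while C1-C9 and C4-C2 go from drawn double bonds to ring bonds of that benzene ring. By reaction energy is meant the difference between the separate, relaxed molecules of the two sides; both levels are run on one set of geometries, from B3LYP-D3(BJ)/def2-SVP; the comparison is of electronic energies in the gas phase. This step's reaction energy is -47.6 kcal/mol at B3LYP-D3(BJ)/def2-SVP and -42.8 kcal/mol at ωB97M-V/def2-TZVP, a shift of +4.8 kcal/mol. Over 367 counted steps of this class, the shift has its median at +3.6 kcal/mol; +3.0 kcal/mol to +4.4 kcal/mol holds eight of ten; this step is among those counted and lies over that span. For a further step of this class, the estimate of the reaction energy at ωB97M-V/def2-TZVP is the value at B3LYP-D3(BJ)/def2-SVP plus 3.6 kcal/mol; the margin is 0.8 kcal/mol (how far the span above reaches from its median); that margin is on the change of level alone. For this step the rule yields -47.6 kcal/mol plus 3.6 kcal/mol, that is -44.0 kcal/mol, against -42.8 kcal/mol at ωB97M-V/def2-TZVP, a gap of 1.2 kcal/mol, outside the margin.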